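On seeing `COC(=O)O[C:2]([CH2:3][O:4][CH:8]=[CH2:9])=[CH2:6]` next to `COC(=O)O[C:2](=[CH2:3])[CH2:6][CH2:9][CH:8]=[O:4]`, the forecaster thought of a shift in which one ether bond is traded for one carbon-carbon bond. The drawn structures show what has to happen. O4 links the vinyl carbon C8 to the methylene carbon C3. C3 sits on C2, which carries the methyl carbonate group through an oxygen and has a double bond to C6. In the product O4-C3 is broken and C9-C6 is a new bond. C8-O4 rises to a double bond, which gives the aldehyde, and C3-C2 rises to a double bond as well. C9-C8 drops to a single bond, and C2-C6 drops to a single bond. The reacting atoms form a ring of six at the transition state, and on the path treated here that ring is a boat.

For the barrier, the forecaster reasoned from the unsubstituted parent shift passing through a chair. It mistakenly pictured positive character growing along C2 and C3 as the ether bond loosens, though in an allyl unit such charge falls on the end carbons, here C3 and C6; from that mistaken picture it reasoned that the carbonate oxygen on C2 should steady the charge, so the barrier should come down somewhat. The forecaster argued that the boat should suffer from eclipsing and from repulsion between the two fragments, so the barrier should go back up again. For the geometry, the forecaster pictured the ether bond stretched past its normal length but still holding, and it pictured the new carbon-carbon bond as still long. The forecaster judged that the forming bond would be further from its final length than the breaking bond from its starting length. It concluded that the transition state should sit in the middle of the path.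

Now to the optimised structures, beginning with the new carbon-carbon contact. The saddle point has C9-C6 measuring 2.36 Å at the transition state, against C9-C6 measuring 1.54 Å at the product end of the path. On this distance, the blind forecast of 2.25 Å for C9-C6 at the transition state came out 0.11 Å too short, which counts as a hit. The ether bond comes next: the calculation starts from O4-C3 measuring 1.41 Å at the reactant end of the path and arrives at O4-C3 measuring 1.92 Å at the transition state. The forecast of 1.95 Å for O4-C3 came out 0.03 Å too long, which counts as a hit. The motion across the saddle point belongs to a single imaginary frequency of 461i cm-1; within it, C9-C6 makes up 48% of the stretching of the two forming and breaking bonds in the imaginary mode and O4-C3 makes up 52% of the stretching of the two forming and breaking bonds in the imaginary mode.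

How much bonding is left in the ring at that point? A word on conventions: bond orders are Wiberg bond orders in the IAO basis and charges are IAO charges, at B3LYP-D3(BJ)/def2-SVP. The optimised saddle point shows a bond order of 0.32 for C9-C6 at the transition state and a bond order of 0.43 for O4-C3. Around the rest of the ring the calculation finds a bond order of 1.40 for C8-O4, a bond order of 1.35 for C3-C2 and a bond order of 1.51 for C9-C8, and the ring is completed by a bond order of 1.50 for C2-C6. Counted as progress, C9-C6 has made 32% of its change in bond order, while O4-C3 has made 55% of its change in bond order. Also, on average the two forming and breaking bonds stand at 43% of their change in bond order. As to where the saddle point lies along the path, the blind forecast that the transition state would be central holds: the transition state is central.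

That leaves the energies, and for these energies are given in free energy (harmonic, 1 atm) at ωB97M-V/def2-TZVP//B3LYP-D3(BJ)/def2-SVP in the gas phase, unless something else is named, and a barrier is counted from the reactant at its lowest located minimum. The product side is reached with a -18.1 kcal/mol reaction energy in free energy (harmonic, 1 atm) between the separate, relaxed molecules of the two sides at ωB97M-V/def2-TZVP//B3LYP-D3(BJ)/def2-SVP in the gas phase. Getting over the boat costs a barrier in free energy (harmonic, 1 atm) above the reactant at its lowest located minimum at ωB97M-V/def2-TZVP//B3LYP-D3(BJ)/def2-SVP in the gas phase that comes to 35.5 kcal/mol. Set against that height, the blind forecast of 33.0 kcal/mol for the barrier in free energy (harmonic, 1 atm) above the reactant at its lowest located minimum at ωB97M-V/def2-TZVP//B3LYP-D3(BJ)/def2-SVP in the gas phase came out 2.5 kcal/mol too low.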